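`COC(=O)[CH:1]=[N+:4]=[N-:5].c1coc(C[C:6]#[CH:7])n1`

Five atoms make up the ring in which the bonds change: C1, N4 and N5 on one side, C6 and C7 on the other. The reaction as drawn runs `COC(=O)[CH:1]=[N+:4]=[N-:5].c1coc(C[C:6]#[CH:7])n1>>COC(=O)[C@H:1]1[N:4]=[N:5][CH:7]=[C:6]1Cc1ncco1`. As drawn, from left to right, this step is a 1,3-dipolar cycloaddition of a diazo compound to an alkyne.

In `COC(=O)[CH:1]=[N+:4]=[N-:5]`, C1 carries one hydrogen and the methyl ester group, and it is joined to N4, which carries N5 at the end of the chain. In `c1coc(C[C:6]#[CH:7])n1`, C6 and C7 are the two carbons of the triple bond: C7 is the terminal carbon with its hydrogen, and C6 carries the methylene group that links to the oxazole ring, at its carbon between oxygen and nitrogen.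

Two bonds form, C1-C6 and N5-C7. C1 is joined to C6 and N5 to C7, so a ring closes. That ring of five atoms stands in `COC(=O)[C@H:1]1[N:4]=[N:5][CH:7]=[C:6]1Cc1ncco1`. The ester group stays on C1 and the methylene group on C6. On the right C1-N4, drawn double on the left, is single, and C6-C7, drawn triple on the left, is double; the two nitrogens are drawn double to each other on both sides.

With the structures in hand, the path comes next. Unless something else is named, an energy here is an electronic energy at B3LYP-D3(BJ)/def2-SVP in the gas phase and a barrier is counted from the complex of the two partners. Bond orders are Wiberg bond orders in the IAO basis and charges are IAO charges. The path runs in one stage.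

Where on that path does the transition state lie? The transition state lies at 33% of the stretch of the path in which the bonds change. The atoms to look at there are C1 and C6, N5 and C7: the point at 33% of the stretch of the path in which the bonds change has an electronic energy at B3LYP-D3(BJ)/def2-SVP in the gas phase of 21.3 kcal/mol above the complex of the two partners, with 2.25 Å for C1-C6 (bond order 0.30), 2.23 Å for N5-C7 (0.30).

How much of the change in bond order has been made at that transition state? The two forming bonds have made 29% of their change in bond order at the transition state, on average: by that measure (under 40% early, over 60% late) it is early; where it lies on the way, in per cent of the stretch, is another measure.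

How high is the barrier? The climb comes out as a barrier of 21.3 kcal/mol above the complex of the two partners, in electronic energy at B3LYP-D3(BJ)/def2-SVP in the gas phase. Beside it stands a barrier of 24.4 kcal/mol above the complex of the two partners, in electronic energy at ωB97M-V/def2-TZVP//B3LYP-D3(BJ)/def2-SVP in the gas phase.

Where do C1-C6 and N5-C7 stand towards the close of the stretch? The point at 96% of the stretch of the path in which the bonds change has an electronic energy at B3LYP-D3(BJ)/def2-SVP in the gas phase of 31.7 kcal/mol below the complex of the two partners, with 1.56 Å for C1-C6 (bond order 0.96), 1.57 Å for N5-C7 (1.00). At 96% of that stretch the path is not yet at its end: the energy there lies 9.0 kcal/mol above the minimum at the product end of the path. The calculation finds a reaction energy of -40.7 kcal/mol between the minima at the two ends of the path, in electronic energy at B3LYP-D3(BJ)/def2-SVP in the gas phase.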